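`C/[C:5](N)=[N:9]\[CH:2]=[CH:4]\C`

The bonds to be made and broken lie among C5, N9, C2 and C4 in `C/[C:5](N)=[N:9]\[CH:2]=[CH:4]\C>>C[C:5]1(N)[N:9]=[CH:2][CH:4]1C`. This step is classed by the bonds that change in it: a carbon-carbon bond forms, a carbon-nitrogen single bond becomes a double bond, a carbon-carbon double bond becomes a single bond and a carbon-nitrogen double bond becomes a single bond; the other members are steps that start from one molecule, taken from a public data set and computed anew, that share this pattern. For the class it counts which bonds change and which of them share an atom, nothing else in the molecule; no member has more than 10 non-hydrogen atoms.

The starting molecule is an amidine. C5 carries a methyl group and an amino group, and its double bond runs to N9. N9 is joined by a single bond to C2, a vinyl carbon with one hydrogen, and C2 is double-bonded to C4, which bears one hydrogen and the second methyl group. The labelled atoms make an open chain in the order C5, N9, C2, C4, with a double bond at each end and a single bond in the middle. C5 and C4, the two ends of that chain, stand three bonds apart, and they are the atoms that join. C5-C4 forms, C2-C4 drops to a single bond, C5-N9 drops to a single bond, and C2-N9 rises to a double bond. The product is a four-membered ring with one double bond, between C2 and N9. In it, C5 has four single bonds, to N9, C4, the methyl group and the amino group, and C4 bears its hydrogen and methyl group.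

Electronic energies in the gas phase, barriers from the minimum at the reactant end of the path; both levels on geometries from B3LYP-D3(BJ)/def2-SVP. 41.1 kcal/mol at M06-2X/def2-TZVP, 39.1 kcal/mol at ωB97M-V/def2-TZVP: this step's barrier moves by -2.0 kcal/mol between the two. Its class, 289 steps computed alike, has a median of -2.1 kcal/mol for that change, with eight of ten from -2.8 kcal/mol to -1.5 kcal/mol: this step lies inside that span. The barrier at ωB97M-V/def2-TZVP of a next step computed alike is estimated by its barrier at M06-2X/def2-TZVP with the class's median added, give or take 0.7 kcal/mol: eight of ten or more of the counted steps lay inside. Taken as it is, this step's barrier at M06-2X/def2-TZVP misses the one at ωB97M-V/def2-TZVP by 2.0 kcal/mol; with the median added it reads 39.0 kcal/mol and misses by 0.1 kcal/mol: within the allowance. This step is one of the 289 steps counted.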